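Let us begin with what the forecaster had on the board: the structures, the bonds that change, the level, the medium and the question asked, and no number of the calculation at all. We draw the step as it saw it: `COC(=O)[C@H]1[C@H](OC)[C@@H:3]2[CH:2]=[CH:9][C@H:5]1[N:7]=[N:1]2>>COC(=O)[C@H]1[C@H](OC)[CH:3]=[CH:2][CH:9]=[CH:5]1.[N:1]#[N:7]`.

The step drawn here, read from left to right, is a retro-Diels-Alder loss of dinitrogen from the bicyclic adduct of an azine and an alkene.

Let us walk round the drawing. The carbon ring of the reactant has six members. Going round from C3 we pass C2, C9 and C5, then the carbon bearing the ester group, then the carbon bearing the methoxy group, which closes back onto C3. N1 is bonded to C3 and N7 to C5, and a double bond joins N1 to N7; a second double bond joins C2 to C9. Two bonds break, C3-N1 and N7-C5. Across the arrow, C3-C2 and C5-C9 rise to double bonds, C9-C2 drops to a single bond, and N1-N7 becomes the triple bond of dinitrogen.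

What would someone with only this drawing say? The forecaster reasoned that a very stable triple bond would form in dinitrogen and that a conjugated diene would be released. It concluded that the step should be strongly exothermic and that the transition state should come early. The two breaking bonds should then be only modestly stretched there. It argued that strengthening at nitrogen would strongly compensate for the breaking at the carbons. The forecaster judged that the ester and methoxy groups would do little to distinguish the two bonds, and that both distances should be similar. It guessed a value for the barrier from these points, and it guessed a stretched distance for each of the two bonds.

We turn now to the calculation and take the geometry to begin with. The optimised structure opens with C3-N1 measuring 1.52 Å at the reactant end of the path and N7-C5 measuring 1.52 Å. Moving along the path, we meet C3-N1 measuring 1.81 Å at the transition state. The forecast of 2.02 Å for C3-N1 proved 0.21 Å too long. At the same transition state, the other breaking bond shows N7-C5 measuring 1.83 Å. The forecast of 2.00 Å for N7-C5 proved 0.17 Å too long.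

We want a second measure beside the distances. Charges are IAO charges and bond orders are Wiberg bond orders in the IAO basis, at B3LYP-D3(BJ)/def2-SVP. The two breaking bonds show a bond order of 0.60 for C3-N1 at the transition state and a bond order of 0.59 for N7-C5. The nitrogen pair stands at a bond order of 2.32 for N1-N7. The ring carbons give a bond order of 1.24 for C3-C2, a bond order of 1.25 for C5-C9 and a bond order of 1.60 for C9-C2.

Charges at the reacting atoms come next, each atom taken at both points. C3 carries a charge of -0.08 e on C3 at the reactant end of the path and a charge of -0.09 e on C3 at the transition state. N1 carries a charge of -0.10 e on N1 at the reactant end of the path and a charge of -0.07 e on N1 at the transition state.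

How far have the two breaking bonds come? C3-N1 has made 35% of its change in bond order, and N7-C5 has made 36% of its change in bond order. As to where the saddle sits along the path, the blind forecast that the transition state would be early holds: the transition state is early.

That leaves the energy. The setting, unless another is named: electronic energy, ωB97M-V/def2-TZVP//B3LYP-D3(BJ)/def2-SVP, the gas phase, with a barrier measured from the minimum at the reactant end of the path. For the step from end to end, we write down a -39.7 kcal/mol reaction energy at ωB97M-V/def2-TZVP//B3LYP-D3(BJ)/def2-SVP in the gas phase, in electronic energy, between the minima at the two ends of the path. Now the climb itself, the last thing on the board. Keeping the structures of the saddle point and of the minima on both sides as B3LYP-D3(BJ)/def2-SVP gave them, the barrier in electronic energy above the minimum at the reactant end of the path in the gas phase is 6.4 kcal/mol at B3LYP-D3(BJ)/def2-SVP, 4.9 kcal/mol at B3LYP-D3(BJ)/def2-TZVP, 8.5 kcal/mol at M06-2X/def2-TZVP, 8.9 kcal/mol at PBE0-D3(BJ)/def2-TZVP and 9.5 kcal/mol at ωB97M-V/def2-TZVP. The blind forecast of 18.0 kcal/mol for the barrier in electronic energy above the minimum at the reactant end of the path at ωB97M-V/def2-TZVP//B3LYP-D3(BJ)/def2-SVP in the gas phase proved 8.5 kcal/mol too high.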